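Both reactions use the same alkyne, `C#CC(F)F`, and both do the same job with it: a diazo compound adds across the triple bond through its carbon and its terminal nitrogen, and a ring of five atoms closes. Here is the ethyl member as drawn, `CC[CH:1]=[N+:5]=[N-:4].FC(F)[C:8]#[CH:2]>>CC[C@H:1]1[N:5]=[N:4][CH:2]=[C:8]1C(F)F`, and here is the hydrogen member, `[CH2:1]=[N+:5]=[N-:4].FC(F)[C:8]#[CH:2]>>FC(F)[C:8]1=[CH:2][N:4]=[N:5][CH2:1]1`. The atom labels are the same in both. C8 carries the difluoromethyl group and C2 carries a hydrogen, and those two carbons share the triple bond of the alkyne. In the diazo partner, N5 sits between C1 and N4. Two bonds form, C1-C8 and N4-C2, C1-N5 drops to a single bond, and C2-C8 drops to a double bond.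

One thing differs between the two flasks: the group on C1. The diazo partner is `[CH2:1]=[N+:5]=[N-:4]` in one reaction and `CC[CH:1]=[N+:5]=[N-:4]` in the other, hydrogen swapped for ethyl. This change sits directly on a reacting atom. C1 is one end of the new bond C1-C8. Three practical questions come from that. What does the swap do to the barrier? What happens at the transition state to the new bond on the changed carbon, and what happens to the other new bond, N4-C2? Where does each step end?

For the energies that come next, the level is ωB97M-V/def2-TZVP//B3LYP-D3(BJ)/def2-SVP in the gas phase, the energies are given in electronic energy and a barrier is counted from the separated molecules, unless something else is named. In the calculation, going from the hydrogen member to the ethyl member lowers the barrier in electronic energy above the separated molecules at ωB97M-V/def2-TZVP//B3LYP-D3(BJ)/def2-SVP in the gas phase by 1.6 kcal/mol, from 10.7 kcal/mol to 9.1 kcal/mol. Beside that stands a second comparison, in which the barrier in electronic energy above the separated molecules at B3LYP-D3(BJ)/def2-SVP in the gas phase for the ethyl member, 5.2 kcal/mol, is lower than that for the hydrogen member, 7.1 kcal/mol.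

Now to the transition states, starting at the carbon that carries the change. In the optimised structures, C1-C8 at the transition state of the hydrogen member, 2.21 Å, is shorter than that bond at the transition state of the ethyl member, 2.28 Å. Then comes the other new bond, the one that does not touch C1. Here N4-C2 at the transition state of the hydrogen member, 2.39 Å, is longer than that bond at the transition state of the ethyl member, 2.35 Å.

Distances are one measure of a forming bond, and bond orders are another. For those, the bond orders are of Wiberg's kind, in the IAO basis, at B3LYP-D3(BJ)/def2-SVP. Set side by side, the two members are about the same in the share of its change in bond order that C1-C8 has made and the share of its change in bond order that N4-C2 has made, all at the transition state. As for the position of the saddle point on the path, the transition state is early in both members.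

The step ends at `FC(F)C1=CN=NC1` for one reaction and at `CC[C@H]1N=NC=C1C(F)F` for the other. Comparing those two end points, the reaction energy in electronic energy between the separate, relaxed molecules of the two sides at ωB97M-V/def2-TZVP//B3LYP-D3(BJ)/def2-SVP in the gas phase for the ethyl member, -63.4 kcal/mol, is lower than that for the hydrogen member, -60.5 kcal/mol.

Does the C1-C8 distance at the transition state go along with the barrier here?

In this pair the lower barrier in electronic energy above the separated molecules at ωB97M-V/def2-TZVP//B3LYP-D3(BJ)/def2-SVP in the gas phase goes with the longer C1-C8 distance at the transition state.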